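`FC(F)[C:2]#[N+:3][S-:4].C[C:5](C)=[CH:9]c1ccoc1>>C[C:5]1(C)[C:2](C(F)F)=[N:3][S:4][C@H:9]1c1ccoc1` is the difluoromethyl member, and `C[C:2]#[N+:3][S-:4].C[C:5](C)=[CH:9]c1ccoc1>>C[C:2]1=[N:3][S:4][C@H:9](c2ccoc2)[C:5]1(C)C` is the methyl member. One class holds both reactions shown: taken from left to right as drawn, either one is a 1,3-dipolar cycloaddition of a nitrile sulfide to an alkene.

The difluoromethyl member and the methyl member share one partner on the left-hand side, the alkene `C[C:5](C)=[CH:9]c1ccoc1`. In this alkene a double bond joins C5 and C9. C5 carries two methyl groups, and C9 carries a hydrogen atom and a furan ring, attached through a ring carbon that is one atom removed from the ring oxygen. The other partner on each left-hand side is a nitrile sulfide, the chain of C2, N3 and S4, with a triple bond between C2 and N3, a positive formal charge on N3 and a negative formal charge on S4. Each right-hand side is a single molecule with a ring of five atoms: C2, N3, S4, C9 and C5. The right-hand side has two bonds that the left-hand side lacks: C2-C5 forms, and S4-C9 forms. C2-N3 drops to a double bond, C5-C9 drops to a single bond, and the formal charges on N3 and S4 are gone. The one group changed from member to member stands directly on C2, on both sides of the reaction, and C2 is an atom whose bonds change. The difluoromethyl group carries two fluorine atoms on the carbon attached to C2, where the methyl group has hydrogen atoms. On the right-hand side this group is a substituent on the ring, next to N3 and C5 by way of C2, while S4 and C9, the ends of the other new bond, lie further off.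

Lower means further towards the negative; at 1.0 kcal/mol or less apart, two reaction energies are too close to call; the level B3LYP-D3(BJ)/def2-SVP and electronic energy are common to the four reaction energies; the same structures, those optimised in the gas phase, are used in both media; either member's reaction energy is a difference between the separate, relaxed molecules of the two sides: right-hand side less left-hand side. In the gas phase the difluoromethyl member shows a reaction energy of -50.6 kcal/mol, the methyl member one of -39.5 kcal/mol, so that the difluoromethyl member lies 11.1 kcal/mol lower. In a conductor-like polarizable continuum model of toluene the reaction energy of the difluoromethyl member is -49.8 kcal/mol and that of the methyl member -37.7 kcal/mol; the difference comes to 12.1 kcal/mol, and the lower value belongs to the difluoromethyl member. On paper, the methyl member's reaction forwards and the difluoromethyl member's backwards add up to an exchange, whose energy is the methyl member's reaction energy less the difluoromethyl member's. Putting the conductor-like model of toluene in place of the gas phase shifts the difluoromethyl member's reaction energy by +0.8 kcal/mol and the methyl member's by +1.8 kcal/mol; the difference reads +11.1 kcal/mol in the gas phase and +12.1 kcal/mol in the conductor-like model of toluene and so changes by 1.0 kcal/mol. Within the class (1,131 counted pairs from 621 reactions), a reaction energy shifts by 1.4 kcal/mol in the median, a difference by 0.4 kcal/mol (sizes only); eight in ten differences change by 0.8 kcal/mol at most; a lower member can be named in the gas phase in 879 pairs: in the conductor-like model of toluene the same member is lower in 854, the other in 1, and the call is too close in 24; this pair was itself counted. For one more pair from the class, take the difference as it stands in the gas phase and use that value in the conductor-like model of toluene: eight pairs out of ten stay within 0.8 kcal/mol; of the 879 ranked pairs the ranking survives in 854; single reaction energies are shifted at least twice as much, 1.4 kcal/mol against 0.4 kcal/mol in the median; what is measured is the change of medium, not the error of the continuum model. Carried over unchanged, this pair's difference would be off by 1.0 kcal/mol, outside the 0.8 kcal/mol allowed; and the difluoromethyl member keeps the lower reaction energy from the gas phase to the conductor-like model of toluene.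

How often such an estimate holds was counted on some computed cases of the class; for further cases it may hold less often.

With the geometries unchanged, a better level, ωB97M-V/def2-TZVP, gives gas-phase reaction energies of -59.2 kcal/mol for the difluoromethyl member and -48.2 kcal/mol for the methyl member.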